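What has to happen to the atoms when `C[CH:5](C)[O:6][CH:7](NN)[OH:8]>>C[CH:5](C)[OH:8].NN[CH:7]=[O:6]` runs as drawn, and how far does the barrier of such a step differ between two kinds of calculation?

C5-O8 has to be made, while C5-O6 and O8-C7 have to be broken, and C7-O6 rises to a double bond. The steps of its class are taken from two public data sets and computed anew: those in which the same pattern of bonds between the same elements forms, breaks and changes in order.

Start with the reactant, a single small molecule whose busiest atom is C7. This carbon carries four substituents: one hydrogen, the hydroxyl oxygen O8, the ether oxygen O6, and the inner nitrogen of a hydrazine unit, whose outer nitrogen bears two hydrogens. O6 links C7 to C5. C5 is the central carbon of an isopropyl group, and it bears two methyl groups and one hydrogen. O8 bears one hydrogen, and that hydrogen stays on O8 throughout the step. The hydrogen on C7 stays in place as well, and so does the hydrazine unit, with its nitrogen still attached to C7.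

Two molecules come out of this one reactant. The isopropyl group has left O6 and now stands on O8, and the new C5-O8 bond gives isopropyl alcohol. The other product is formyl hydrazine, in which C7 has lost O8 and carries O6 as a carbonyl oxygen, with the hydrazine unit beside it. The hydroxyl oxygen O8 thus ends as the alcohol oxygen, and the ether oxygen O6 ends as the carbonyl oxygen. At the saddle point the reacting atoms C5, O6, C7 and O8 form a ring of four atoms.

On geometries from B3LYP-D3(BJ)/def2-SVP throughout: electronic energies in the gas phase, with barriers from the minimum at the reactant end of the path. Between M06-2X/def2-TZVP and ωB97M-V/def2-TZVP this step's barrier moves by -4.9 kcal/mol: from 71.6 kcal/mol to 66.7 kcal/mol. Its class, 112 steps computed alike, has a median of -3.6 kcal/mol for that change, with eight of ten from -5.0 kcal/mol to -2.8 kcal/mol: this step lies inside that span. Add the class's median to a barrier at M06-2X/def2-TZVP: in eight of ten or more of these steps the sum lay within 1.4 kcal/mol of the barrier at ωB97M-V/def2-TZVP; on a next step of the class allow for as much. For this step the sum is 68.0 kcal/mol and the barrier at ωB97M-V/def2-TZVP 66.7 kcal/mol: 1.3 kcal/mol apart, within the allowance; taken as it is, the barrier at M06-2X/def2-TZVP misses that at ωB97M-V/def2-TZVP by 4.9 kcal/mol; this step is one of the 112 steps counted.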